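Take a look at the reaction as drawn: `O=[C:9]1[O:6][CH2:1][CH:8]=[CH:3][C@@H:4]1c1ccncc1>>O=[C:9]=[O:6].c1cc(/[CH:4]=[CH:3]/[CH:8]=[CH2:1])ccn1`. As drawn, from left to right, this step is a retro-hetero-Diels-Alder loss of carbon dioxide from a 3,6-dihydro-2-pyranone to a diene. What sits at the reacting atoms? C4 carries one hydrogen and a pyridine ring, joined through the carbon opposite the ring nitrogen, and C4 is a stereocentre. Next to it stands C9, the carbonyl carbon of the lactone, bound to the ring oxygen O6. C1 is a methylene group on O6. C3 and C8 carry one hydrogen each and share the double bond of the six-membered lactone ring. Which bonds break? Two of them: C4-C9 breaks and C1-O6 breaks. And what happens at the remaining ring bonds? O6-C9 rises to a double bond, and carbon dioxide `O=C=O` leaves the ring. C4-C3 rises to a double bond, C8-C1 rises to a double bond, and C3-C8 drops to a single bond. What remains? You get the open chain `[CH2:1]=[CH:8]/[CH:3]=[CH:4]/c1ccncc1`, a diene running C4, C3, C8, C1, drawn trans at C4-C3. All barriers rest on electronic energies from B3LYP-D3(BJ)/def2-SVP; nothing was optimised in a solvent model: the gas-phase geometries are kept, and the energy in such a model is computed on them as they are; each barrier stands above the reactant at its lowest located minimum. This step's barrier stands at 37.8 kcal/mol in the gas phase and at 35.6 kcal/mol in a conductor-like polarizable continuum model of acetonitrile: a change of -2.2 kcal/mol. In the class as counted, 493 steps, a median shift of -2.4 kcal/mol is found, and a span of -4.2 kcal/mol to -0.8 kcal/mol for eight of ten; this step is one of the counted; it lies within that span. Turning to a further step of this class, take 2.4 kcal/mol off its barrier in the gas phase to estimate the one in the conductor-like model of acetonitrile, in most cases within 1.8 kcal/mol (so far does the span reach from its median); the margin is on the shift alone, not on how true the continuum model is; the margin of this class is larger than half of its median shift (1.8 kcal/mol against 2.4 kcal/mol): in eight of ten counted steps the barrier shifts the same way, by -4.2 kcal/mol at one end and -0.8 kcal/mol at the other. This step's barrier by the rule is 37.8 kcal/mol less 2.4 kcal/mol, which is 35.4 kcal/mol; the calculation in the conductor-like model of acetonitrile gives 35.6 kcal/mol, so that 0.2 kcal/mol lies between the two, inside the margin; had nothing been taken off, 2.2 kcal/mol would lie between the two.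

How often such an estimate holds was counted on some computed cases of the class; for further cases it may hold less often.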